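Next to the reacting atoms of `CC/[N:2]=[C:7](\C)[N:1](C)[C:8](C)=O>>CC[N:2](/[C:7](C)=[N:1]/C)[C:8](C)=O` stand an ethyl group on N2, a methyl group on C7, and a methyl group on N1, and N1 also carries the acetyl group built on C8. As drawn, from left to right, this step is a 1,3-shift of an acyl group between the two nitrogens of an amidine. In the reactant, N2 has a double bond to C7 and a single bond to the ethyl group, which gives it two neighbours. C7, the central carbon of the amidine, has three neighbours: N2, N1 and its methyl group. N1 has single bonds to C7, to its methyl group and to C8, which also makes three neighbours. C8 is a carbonyl carbon, with a double bond to its oxygen, a single bond to a methyl group, and a third bond to N1. Neither nitrogen carries a hydrogen, and neither molecule contains a ring. N1 and N2 are both attached to C7, and the path from one nitrogen to the other through that carbon spans two bonds. In the step, one bond forms, one breaks, and two change their order. C8-N2 forms and C8-N1 breaks, so the acetyl group ends up on the other nitrogen. N1-C7 rises to a double bond and C7-N2 drops to a single bond. The carbon-oxygen double bond at C8 and the ethyl and methyl groups appear on both sides with their attachments unchanged, and the two structures are isomers. New in the product are the C8-N2 bond and the N1-C7 double bond: N2 now bears the ethyl group, C7 and the acetyl group, while N1 bears C7 and its methyl group. B3LYP-D3(BJ)/def2-SVP for energies, geometries and harmonic frequencies alike, an ideal gas at 298.15 K and 1 atm; in this class one molecule passes through the saddle point, and barriers count from the reactant at its lowest located minimum. The Gibbs free energy of activation is the electronic barrier plus the changes in zero-point energy and thermal enthalpy, plus the entropy term, which is minus the temperature times the change in entropy. 30.3 kcal/mol in electronic energy, 28.4 kcal/mol in free energy: a correction of -1.9 kcal/mol. 59 reactions counted for the class: a median correction of -1.3 kcal/mol, four in five between -2.1 kcal/mol and -0.5 kcal/mol; here it lies inside that range. Taking 1.3 kcal/mol off the electronic barrier of each of these reactions gave the one in free energy to within 0.8 kcal/mol in at least four cases in five: the margin to keep. Here: 30.3 kcal/mol less 1.3 kcal/mol leaves 29.0 kcal/mol, against 28.4 kcal/mol computed: 0.6 kcal/mol apart, inside the margin.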